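The forecaster saw the drawn structures, the list of bonds that change, the level and the medium, and no number from the calculation. The reactant `CC(=O)N/[CH:9]=[CH:2]\[O:6][CH2:3]/[CH:4]=[CH:7]/C` is an ether in which O6 joins C2 and C3. C2 is doubly bonded to C9, which carries the acetamido group. C3 is attached to C4, which is doubly bonded to the methyl-bearing C7. In the product `CC(=O)N[C@H:9]([C@@H:7](C)[CH:4]=[CH2:3])[CH:2]=[O:6]` the bond C9-C7 forms and O6-C3 breaks. C2-O6 rises to a double bond, which gives the aldehyde, and C3-C4 rises to a double bond, which gives the terminal vinyl group. C9-C2 drops to a single bond, and C4-C7 drops to a single bond. The six reacting atoms form a ring of six atoms at the transition state, and its shape is a boat.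

The forecaster reasoned that the nitrogen lone pair of the acetamido group would push electron density into the vinyl ether and loosen the carbon-oxygen bond. The barrier was therefore expected to lie somewhat below that of the unsubstituted ether. The forecaster argued that the boat would bring the substituents on the two ends of the new bond closer to each other. That arrangement should cost several units of energy against the chair, and it should leave the forming bond somewhat stretched. The forecaster judged that the breaking bond would be clearly stretched while the forming bond would still be distant from its final length. A transition state balanced between reactant and product was therefore expected.

The geometry comes ahead of the energies. The ether bond starts with O6-C3 at 1.43 Å at the reactant end of the path, and the optimised saddle point has O6-C3 at 2.12 Å at the transition state. The forecast of 1.95 Å for O6-C3 came out 0.17 Å too short. The new carbon-carbon contact appears in the same structure as C9-C7 at 2.59 Å, and the path ends with C9-C7 at 1.57 Å at the product end of the path. On this distance, the blind forecast of 2.25 Å for C9-C7 at the transition state came out 0.34 Å too short.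

How far has each bond come at the saddle point? For what follows, by bond order is meant the Wiberg bond order in the IAO basis, by charge the IAO charge, at B3LYP-D3(BJ)/def2-SVP. In these terms O6-C3 has made 67% of its change in bond order at the transition state, whereas C9-C7 has made 21% of its change in bond order. On average the two forming and breaking bonds stand at 44% of their change in bond order. As to the place of the saddle point on the path, the blind forecast that the transition state would be central holds: this is a central transition state.

The energies remain. By convention, the level is ωB97M-V/def2-TZVP//B3LYP-D3(BJ)/def2-SVP in the gas phase and the energies are given in free energy (low modes after Grimme, 1 M), unless something else is named; a barrier is counted from the minimum at the reactant end of the path. The rearrangement has a reaction energy in free energy (low modes after Grimme, 1 M) between the minima at the two ends of the path at ωB97M-V/def2-TZVP//B3LYP-D3(BJ)/def2-SVP in the gas phase that comes to -15.3 kcal/mol. The calculation finds a barrier in free energy (low modes after Grimme, 1 M) above the minimum at the reactant end of the path at ωB97M-V/def2-TZVP//B3LYP-D3(BJ)/def2-SVP in the gas phase that comes to 32.2 kcal/mol. The blind forecast of 31.0 kcal/mol for the barrier in free energy (low modes after Grimme, 1 M) above the minimum at the reactant end of the path at ωB97M-V/def2-TZVP//B3LYP-D3(BJ)/def2-SVP in the gas phase came out 1.2 kcal/mol too low, which counts as a hit.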